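`CC[n:2]1[n:7][c:1](-c2ccccn2)[o:4][c:9]1=O`

Two bonds have to break, C1-O4 and N2-C9, in the step `CC[n:2]1[n:7][c:1](-c2ccccn2)[o:4][c:9]1=O>>CC[N-:2][N+:7]#[C:1]c1ccccn1.O=[C:9]=[O:4]`. Both belong to the five-membered ring of the reactant, whose atoms run N2, N7, C1, O4, C9 and back to N2. N2 carries the ethyl group, C1 carries the pyridyl group, and C9 carries the exocyclic oxygen. Once both bonds are gone, the ring has split into two molecules. O4 stays on C9, and these two atoms leave with the exocyclic oxygen as carbon dioxide, in which C9-O4 is drawn as a double bond. The chain N2, N7, C1 remains with the ethyl group at one end and the pyridyl group at the other; it is drawn with a triple bond C1-N7, a negative formal charge on N2 and a positive one on N7.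

The step drawn here, read from left to right, is a loss of carbon dioxide from a 1,3,4-oxadiazol-2(3H)-one to a nitrile imine.

The saddle point of this step and the minima on both sides were optimised at B3LYP-D3(BJ)/def2-SVP, and each other level named below is a single point on those same structures. How high is the barrier on them, and how far does the number differ from one level to another? And what energy separates the two sides of the step? What follows is electronic energy at B3LYP-D3(BJ)/def2-SVP in the gas phase, with each barrier counted from the reactant at its lowest located minimum, wherever nothing else is named.

Each single point is taken first as a shift away from the level of the optimisation. Keeping the functional and changing the basis set, going from B3LYP-D3(BJ)/def2-SVP to B3LYP-D3(BJ)/def2-TZVP//B3LYP-D3(BJ)/def2-SVP, in electronic energy in the gas phase, lowers the barrier, counted from the reactant at its lowest located minimum, by 2.5 kcal/mol. For the first of two levels that share one functional, going from B3LYP-D3(BJ)/def2-SVP to M06-2X/6-311+G(d,p)//B3LYP-D3(BJ)/def2-SVP, in electronic energy in the gas phase, raises the barrier, counted from the reactant at its lowest located minimum, by 4.3 kcal/mol. For the second of that pair, going from B3LYP-D3(BJ)/def2-SVP to M06-2X/6-31G(d)//B3LYP-D3(BJ)/def2-SVP, in electronic energy in the gas phase, raises the barrier, counted from the reactant at its lowest located minimum, by 8.4 kcal/mol. Next in the series, going from B3LYP-D3(BJ)/def2-SVP to PBE0-D3(BJ)/def2-TZVP//B3LYP-D3(BJ)/def2-SVP, in electronic energy in the gas phase, raises the barrier, counted from the reactant at its lowest located minimum, by 5.1 kcal/mol. Then, at the end of the series, going from B3LYP-D3(BJ)/def2-SVP to ωB97X-D/6-311+G(d,p)//B3LYP-D3(BJ)/def2-SVP, in electronic energy in the gas phase, raises the barrier, counted from the reactant at its lowest located minimum, by 3.8 kcal/mol.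

Which barriers stand at these levels? Level after level on the same structures (the saddle point and the minima on both sides, from B3LYP-D3(BJ)/def2-SVP), the barrier in electronic energy above the reactant at its lowest located minimum in the gas phase reads 53.3 kcal/mol at B3LYP-D3(BJ)/def2-SVP, 50.8 kcal/mol at B3LYP-D3(BJ)/def2-TZVP, 57.6 kcal/mol at M06-2X/6-311+G(d,p), 61.7 kcal/mol at M06-2X/6-31G(d), 58.4 kcal/mol at PBE0-D3(BJ)/def2-TZVP and 57.1 kcal/mol at ωB97X-D/6-311+G(d,p).

Now the reaction energies, in the same order of levels. The step comes with a 47.5 kcal/mol reaction energy at B3LYP-D3(BJ)/def2-SVP in the gas phase, in electronic energy, between the separate, relaxed molecules of the two sides. Next stand a 40.4 kcal/mol reaction energy at B3LYP-D3(BJ)/def2-TZVP//B3LYP-D3(BJ)/def2-SVP in the gas phase, in electronic energy, between the separate, relaxed molecules of the two sides and a 50.2 kcal/mol reaction energy at M06-2X/6-311+G(d,p)//B3LYP-D3(BJ)/def2-SVP in the gas phase, in electronic energy, between the separate, relaxed molecules of the two sides. Then come a 56.5 kcal/mol reaction energy at M06-2X/6-31G(d)//B3LYP-D3(BJ)/def2-SVP in the gas phase, in electronic energy, between the separate, relaxed molecules of the two sides and a 50.5 kcal/mol reaction energy at PBE0-D3(BJ)/def2-TZVP//B3LYP-D3(BJ)/def2-SVP in the gas phase, in electronic energy, between the separate, relaxed molecules of the two sides. The series ends with a 48.0 kcal/mol reaction energy at ωB97X-D/6-311+G(d,p)//B3LYP-D3(BJ)/def2-SVP in the gas phase, in electronic energy, between the separate, relaxed molecules of the two sides.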